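`C/[C:7](O)=[C:2](N)\[C:5](O)=[CH:4]/C`

The bond that has to be made is C7-C4, and nothing has to be broken outright. The starting material `C/[C:7](O)=[C:2](N)\[C:5](O)=[CH:4]/C` is an open chain of four reacting carbons, C7, C2, C5 and C4, drawn with double bonds at either end and a single bond in the middle. C7 carries a methyl and a hydroxyl group, C2 the amino group, C5 a second hydroxyl group, and C4 a hydrogen and a methyl group. When C7-C4 forms, the chain closes on itself to give `C[C@@:7]1(O)[C:2](N)=[C:5](O)[C@@H:4]1C`. In the drawn structures C5-C4 drops to a single bond, C2-C7 drops to a single bond, and C5-C2 rises to a double bond. At the saddle point the reacting atoms form a ring of four.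

How high is the climb to that saddle point, and how much does the answer depend on the method chosen to evaluate it? A word on bookkeeping comes before any energy: barriers are counted from the minimum at the reactant end of the path; unless something else is named they are given in electronic energy, in the gas phase, at B3LYP-D3(BJ)/def2-SVP.

With the method used to find the structures, the calculation gives a barrier of 37.2 kcal/mol in electronic energy above the minimum at the reactant end of the path at B3LYP-D3(BJ)/def2-SVP in the gas phase. For the ring closure as a whole it gives a reaction energy of 6.3 kcal/mol in electronic energy between the minima at the two ends of the path at B3LYP-D3(BJ)/def2-SVP in the gas phase.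

What does the dispersion correction contribute? Leaving it out, the calculation gives a barrier of 37.4 kcal/mol in electronic energy above the minimum at the reactant end of the path at B3LYP/def2-SVP//B3LYP-D3(BJ)/def2-SVP in the gas phase. As for the correction itself, at B3LYP-D3(BJ)/def2-SVP, in electronic energy, the D3(BJ) dispersion term moves the barrier, counted from the minimum at the reactant end of the path, by 0.2 kcal/mol, which counts as about the same.

Next come two other functionals. One of them yields a barrier of 41.3 kcal/mol in electronic energy above the minimum at the reactant end of the path at M06-2X/def2-TZVP//B3LYP-D3(BJ)/def2-SVP in the gas phase, along with a reaction energy of 5.6 kcal/mol in electronic energy between the minima at the two ends of the path at M06-2X/def2-TZVP//B3LYP-D3(BJ)/def2-SVP in the gas phase. Set against the starting value, going from B3LYP-D3(BJ)/def2-SVP to M06-2X/def2-TZVP//B3LYP-D3(BJ)/def2-SVP, in electronic energy in the gas phase, raises the barrier, counted from the minimum at the reactant end of the path, by 4.2 kcal/mol.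

The other functional yields a barrier of 39.1 kcal/mol in electronic energy above the minimum at the reactant end of the path at ωB97M-V/def2-TZVP//B3LYP-D3(BJ)/def2-SVP in the gas phase, along with a reaction energy of 3.3 kcal/mol in electronic energy between the minima at the two ends of the path at ωB97M-V/def2-TZVP//B3LYP-D3(BJ)/def2-SVP in the gas phase. Here, going from B3LYP-D3(BJ)/def2-SVP to ωB97M-V/def2-TZVP//B3LYP-D3(BJ)/def2-SVP, in electronic energy in the gas phase, raises the barrier, counted from the minimum at the reactant end of the path, by 1.9 kcal/mol.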